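In `O=C(C(F)(F)F)[C@:1]1(C(F)(F)F)[CH2:4][C:7](=O)[O:9]1`, C1 bears a trifluoromethyl group and a trifluoroacetyl group, whose ketone carbon is attached directly to C1. C1, C4, C7 and O9 make up a four-membered ring. C4 is a methylene carbon with two hydrogens, and it links C1 to C7. C7 is the carbonyl carbon of the cyclic ester and bears an exocyclic oxygen through a double bond. O9 is the ring oxygen, and it links C7 to C1. C1 is the one stereocentre of the molecule as drawn. The reaction as drawn is `O=C(C(F)(F)F)[C@:1]1(C(F)(F)F)[CH2:4][C:7](=O)[O:9]1>>O=[C:7]=[CH2:4].O=C(C(F)(F)F)[C:1](C(F)(F)F)=[O:9]`. As drawn, from left to right, this step is a [2+2] cycloreversion of a beta-lactone to a ketene and a carbonyl compound. The ring holds four bonds. C4-C1 and O9-C7 stand opposite each other in the ring, and both break. C4-C7 and C1-O9 are the other two ring bonds, and each rises to a double bond. The bonds outside the ring stay as drawn: the trifluoromethyl and trifluoroacetyl groups remain on C1, the exocyclic oxygen remains on C7, and both hydrogens remain on C4. The ketene `[CH2:4]=[C:7]=O` has C7 doubly bonded to C4 and to its oxygen. In `O=C([C:1](=[O:9])C(F)(F)F)C(F)(F)F`, C1 is a new ketone carbon, doubly bonded to O9 and attached to the carbonyl carbon of the trifluoroacetyl group, and this product has neither ring nor stereocentre. On geometries from B3LYP-D3(BJ)/def2-SVP throughout: electronic energies in the gas phase, with barriers from the reactant at its lowest located minimum. At B3LYP-D3(BJ)/def2-SVP this step's barrier is 52.6 kcal/mol, at ωB97M-V/def2-TZVP 53.2 kcal/mol: a move by +0.6 kcal/mol. For that change the class's median is +5.4 kcal/mol over 161 steps computed alike; eight of ten lie between +3.5 kcal/mol and +7.9 kcal/mol; this step lies under the lower end of that span. A next step of this class computed alike: its barrier at B3LYP-D3(BJ)/def2-SVP plus the class's median, give or take 2.5 kcal/mol, is what to expect at ωB97M-V/def2-TZVP: it held in eight of ten or more of these steps. This step's own sum, 58.0 kcal/mol, misses its barrier at ωB97M-V/def2-TZVP by 4.8 kcal/mol: more than the allowance.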